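Every bond stays in place through this step, and the form at the end is drawn exactly like the form at the start, which answers your question of what actually changes: only the angle between two rings. Look at `C(C)[O:7][c:5]1[c:6](-[c:1]2[n:2]cc(c([n:4]2C)=O)C(=O)O)[cH:3]ccc1`, case A, where the moving bond is C6-C1, and at `N#Cc1[c:11](ccc(c1)S(Nc1sccn1)(=O)=O)O[c:10]1[c:9]([cH:15]c(cc1)Cl)-[c:12]1[n:16]cn[n:8]1[CH3:13]`, case B, where it is C12-C9. The step, each time, is a biaryl-type turn through the plane. In both drawings that bond joins a six-membered carbon ring to a ring carrying nitrogens. The difference sits in the nitrogen ring: case A has six members with two nitrogens and a ring carbonyl, and case B has five members with three nitrogens. Coordinates and energies are those of the neural network potential OrbMol v2. Now read the neighbours of the bond, beginning with the first drawing. Around C6-C1 of case A, C5 bears an ether oxygen, C3 bears a hydrogen, N4 bears a methyl group and N2 is bare. That ether oxygen carries an ethyl group, and the methyl sits on the nitrogen next to the ring carbonyl. In the flat form of case A C5 lines up with N2, and C3 with N4. That gives two edges to watch as the rings pass. Where C5 of case A passes N2, the nearest approach is O7···N2 at 2.50 Å. At the top the twist about C6-C1 of case A comes to 10°; it is about 60° at the outset and about 60° at the finish. Values are gas-phase electronic energy, counted from the starting form. The turn takes a climb of 19.1 kcal/mol to the saddle point for case A. One starting conformer of each molecule was followed. The end minus the start of case A is 0.0 kcal/mol, too little to call one the lower.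

Now the second drawing, where the nitrogen ring is the five-membered one. Of the four atoms beside the axis of case B, N8 bears a methyl group, N16 is bare, C10 bears an ether oxygen and C15 bears a hydrogen. Here the ether oxygen leads on to C11 of a further benzene ring bearing a nitrile, and the carbon ring on the axis also bears a chlorine. In the flat form of case B N8 lines up with C15, and N16 with C10. Take the two edges in turn. Where N8 of case B passes C15, the nearest approach is H13···H15 at 2.09 Å. On the edge where N16 of case B faces C10, the closest contact at the top is N16···C11 at 2.73 Å. The twist of one ring against the other of case B goes from about 55° at the outset to 3° at the top and to about 70° at the finish. The torsion N8-C12-C9-C10 of case B is 178° at the top. Two further readings sit at the axis. C12-C9 of case B reads 1.48 Å at the top, against 1.47 Å at the outset and 1.48 Å at the finish. At the top the angle C12-C9-C15 of case B comes to 122°; it is 120° at the outset and 120° at the finish. The energy profile peaks at a saddle point 6.2 kcal/mol above the start for case B. The end minus the start of case B is 0.4 kcal/mol, too little to call one the lower. The potential approximates ωB97M-V in def2-TZVPD. Keep that origin in mind when you read the figures. Each molecule has a single computed transition state here, and others may exist. Now set the two climbs side by side. Case A has the higher barrier, 12.9 kcal/mol above that of case B. Keep the whole drawings in view when you read that gap: the ring sizes, the ether groups and the ring substituents all change from one to the other. These are different molecules, so a gap in barrier need not come from the axis alone.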